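`[CH:2]#[N+:1][CH2-:5].CC(C)(C)O/[CH:3]=[CH:9]/C`

Start with what hangs on the four carbons that react. In the smaller partner, C2 carries a single hydrogen and is tied to N1 by a triple bond. N1 bears the positive charge and links on to C5, a methylene end that bears the negative charge. Neither carbon carries any other substituent. In the alkene, C3 and C9 are the two ends of the double bond. C3 carries one hydrogen and the oxygen of a tert-butoxy group, and C9 carries one hydrogen and a methyl group.

The reaction as drawn is `[CH:2]#[N+:1][CH2-:5].CC(C)(C)O/[CH:3]=[CH:9]/C>>CC(C)(C)O[C@H:3]1[CH2:5][N:1]=[CH:2][C@@H:9]1C`.

The step drawn here, read from left to right, is a 1,3-dipolar cycloaddition of a nitrile ylide to an alkene.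

Two bonds form, C2-C9 and C5-C3. So the hydrogen-bearing end of the ylide goes to the methyl-bearing alkene carbon, and the methylene end goes to the oxygen-bearing one. C9-C3 drops to a single bond, and N1-C2 drops from a triple to a double bond. The drawn product has a ring of five atoms, one of them nitrogen. The tert-butoxy and methyl groups stay on neighbouring ring carbons. The drawing leaves the path itself open: the place of the transition state, its height and the timing of the two new bonds.

What follows is electronic energy at B3LYP-D3(BJ)/def2-SVP in the gas phase, with each barrier counted from the complex of the two partners, wherever nothing else is named. Bond orders are Wiberg bond orders in the IAO basis.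

Where on the way from the two partners to the ring does the transition state lie? The transition state is reached at 35% of the stretch of the path in which the bonds change. And how far have the bond changes come there? Judged by how far the bond changes have come at the transition state, 27% on average (under 40% early, over 60% late), the transition state is early; the per cent of the stretch says where it lies on the way, which is another measure. Which of the two new bonds has come further at that point? At the transition state, C2-C9 and C5-C3 are about equally far along.

How high is the climb to it? The climb comes out as a barrier of 14.4 kcal/mol at B3LYP-D3(BJ)/def2-SVP in the gas phase, in electronic energy, above the complex of the two partners, and beside it stands a barrier of 15.1 kcal/mol at ωB97M-V/def2-TZVP//B3LYP-D3(BJ)/def2-SVP in the gas phase, in electronic energy, above the complex of the two partners.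

Now look at the distances C2-C9 and C5-C3. At 49% of the stretch of the path in which the bonds change, the electronic energy at B3LYP-D3(BJ)/def2-SVP in the gas phase is 10.7 kcal/mol above the complex of the two partners, with C2-C9 at 2.21 Å (bond order 0.47), C5-C3 at 2.26 Å (0.47).

Stay with C2, C9, C5 and C3 for one more look. At 99% of that stretch the energy is -48.6 kcal/mol, with C2-C9 at 1.64 Å (bond order 0.94), C5-C3 at 1.72 Å (0.92).

The point at 99% of that stretch is not the path's end: its energy stands 12.2 kcal/mol above the minimum at the product end of the path. The calculation gives a reaction energy of -60.8 kcal/mol at B3LYP-D3(BJ)/def2-SVP in the gas phase, in electronic energy, between the minima at the two ends of the path.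

Do C2-C9 and C5-C3 change together or one after the other? Along the path C5-C3 and C2-C9 change together. For steps of this kind the more reliable ωB97M-V/def2-TZVP puts the reaction energy about 8 kcal/mol lower than B3LYP-D3(BJ)/def2-SVP does, which would make it about -69 kcal/mol for this step.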